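`[Pd+:8](<-[OH:4][B-:1](O)(O)[c:3]1sccc1)([c:7]1c(ccc(c1)F)[C@]12C[C@H]1CN(c1[n:5]nc(n1-c1cnc(cc1)OC)C(F)F)C2)<-[P:2](C(C)C)(C(C)C)C(C)C`

Start with what stays the same on both sides of the step: an aryl ring holds palladium through C7, and it keeps its fluorine and, on the carbon next to C7, a fused amine bicycle built from a cyclopropane and a nitrogen ring. That nitrogen sits on a triazole, and the triazole carries N5, a difluoromethyl group and, on another ring nitrogen, a methoxypyridine.

Here is the step: `[Pd+:8](<-[OH:4][B-:1](O)(O)[c:3]1sccc1)([c:7]1c(ccc(c1)F)[C@]12C[C@H]1CN(c1[n:5]nc(n1-c1cnc(cc1)OC)C(F)F)C2)<-[P:2](C(C)C)(C(C)C)C(C)C>>[Pd:8](<-[OH:4][B:1](O)O)(<-[P:2](C(C)C)(C(C)C)C(C)C)([c:7]1c(ccc(F)c1)[C@]12[C@@H](C2)CN(C1)c1[n:5]nc(C(F)F)n1-c1cnc(OC)cc1)[c:3]1sccc1`.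

The step is the transmetalation of an aryl boronate to palladium. Pd8 carries triisopropylphosphine through P2. The neural network potential OrbMol v2 gave both energies and geometries. Now read the left side with me. Boron holds its hydroxy groups, O4 and a thiophene ring, attached through C3. O4 carries H4 and gives an electron pair to palladium, and that arrow survives on the right side too.

What moves? The thiophene does. C3 leaves B1 for Pd8. At the start C3 is bound to B1 and already reaches the fourth site on Pd8. Only this step of the coupling was computed, starting from the bound boronate.

The drawing leaves you several questions, and you can take them in turn. How far does C3 travel to palladium? Pd8-C3 goes from 2.48 Å before the step to 2.17 Å at the saddle point and to 2.05 Å after the step. How much has it let go of boron by then? C3-B1 is 1.65 Å before the step and 1.96 Å in the transition state. What does boron do around its oxygens? The total of the angles between the oxygens at B1 moves from 331° through 340° at the saddle to 360°.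

What shape does palladium take at the top of the path? At the saddle point the four atoms on Pd8 pair off, C3 across from P2 and O4 across from C7. At the transition state the angle C7-Pd8-O4 comes to 171°; it is 173° before the step and 164° after the step. And the bonds that stay on the metal? At the transition state Pd8-C7 is 1.98 Å; it is 1.99 Å before the step and 1.99 Å after the step. At the transition state Pd8-P2 comes to 2.33 Å; it is 2.28 Å before the step and 2.38 Å after the step. Pd8-O4 moves from 2.15 Å before the step to 2.15 Å at the transition state.

A last question concerns the far end of the molecule, where N5 sits on the triazole and H4 sits on O4. Do these atoms ever meet? Before the step the distance H4···N5 is 4.0 Å, at the transition state 3.9 Å, after the step 2.0 Å.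

The potential aims to copy ωB97M-V with def2-TZVPD. With the shapes in hand, you can turn to the energies along this same path.

Energies are gas-phase electronic energy, counted from the first minimum. You climb to a saddle point 8.8 kcal/mol above the start. The path was traced from a single starting conformer. How does the path end? The second minimum sits 7.6 kcal/mol below the first, and from there you face a barrier of 16.4 kcal/mol for the way back.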